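I start from the drawings. The first reaction is `C[CH:5]=[O:8].C[N:12](C)[C:13](=O)O>>C[CH:5]([O:8][C:13](=O)O)[N:12](C)C`, and the second reaction is `NO[C:11]([N:2]=[CH2:9])=[CH2:3].C=[CH2:10]>>C=[CH:10][CH2:9]/[N:2]=[C:11](/ON)[CH3:3]`.

I take the first reaction now. What goes in? On the left I see acetaldehyde: a carbonyl carbon with a methyl group and a hydrogen on it. C5 is the carbonyl carbon and O8 is its oxygen. Beside it stands dimethylcarbamic acid. N12 carries two methyl groups. C13 carries N12, a doubly bonded oxygen and a hydroxyl group.

I go through the changes bond by bond. N12-C5 forms. C13-O8 forms. N12-C13 breaks. C5-O8 drops to a single bond. I count two bonds that form and one that breaks, and the carbonyl of the aldehyde is gone. The nitrogen has changed carbons: it starts on C13 and ends on C5. O8 stays on C5 and takes C13 as a new neighbour. At the transition state the reacting atoms form a ring of four atoms: N12, C5, O8 and C13.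

What is there at the end that was not there at the start? C5 now holds a methyl group, a hydrogen, the dimethylamino group and O8. C13 holds O8, its doubly bonded oxygen and its hydroxyl group. The hydrogen on C5 stays where it is drawn. The hydroxyl hydrogen stays too. I have the whole change in view.

The level is ωB97M-V/def2-TZVP on geometries from B3LYP-D3(BJ)/def2-SVP in the gas phase throughout; each barrier is counted from the separated molecules. Zero-point and thermal terms come from a frequency calculation at B3LYP-D3(BJ)/def2-SVP, at 298.15 K. The first reaction's barrier in kcal/mol: electronic energy 34.3; with zero-point energy 36.7; enthalpy 35.2; free energy (harmonic, 1 atm) 51.0; free energy (low modes after Grimme, 1 M) 48.9.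

I turn to the second reaction. Ethylene stands on the right of the plus sign: two carbons joined by a double bond, with C10 as the labelled carbon and H10 as one of its hydrogens. Beside it stands a chain of four atoms with a double bond at each end. C9 is doubly bonded to N2, N2 is singly bonded to C11, and C11 is doubly bonded to C3. C9 and C3 are methylene ends. C11 also carries an oxygen, and that oxygen carries an amino group.

Bond by bond again. C9-C10 forms. C3-H10 forms. C10-H10 breaks. C9-N2 drops to a single bond. C11-N2 rises to a double bond. C3-C11 drops to a single bond. I count two bonds that form, one that breaks, and three that change order. H10 has changed carbons: it starts on C10 and ends on C3. The reacting atoms at the transition state form a ring of six atoms: C3, C11, N2, C9, C10 and H10.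

What is new at the end? C3 is now a methyl carbon. N2 carries an allyl group, made of C9, C10 and the other ethylene carbon. C10 keeps its double bond to that other ethylene carbon. The oxygen with its amino group stays on C11.

From electronic energy to free energy, the second reaction's barrier in kcal/mol reads 36.2 (electronic energy), 36.9 (zero-point energy added), 35.7 (enthalpy), 47.8 (free energy, harmonic, 1 atm), 46.2 (free energy, low modes after Grimme, 1 M). Moving the standard state from 1 atm to 1 M lowers both free-energy barriers by 1.9 kcal/mol at 298.15 K (RT ln 24.46): in each reaction two molecules become one saddle point. Apart from the standard state, the last step moves the first reaction's barrier by -0.2 and the second's by +0.3 kcal/mol: the low modes' treatment after Grimme.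

I lay the two drawings next to each other. In both reactions a carbon that starts in a double bond takes a new single bond. In both, a nitrogen stands among the reacting atoms. The first reaction's ring holds carbon, nitrogen and oxygen. The second reaction's ring holds carbon, nitrogen and a hydrogen. The first reaction makes a new carbon-nitrogen bond and a new carbon-oxygen bond. The second reaction makes a new carbon-carbon bond and a new carbon-hydrogen bond. The first reaction moves a nitrogen from one carbon to another. The second reaction moves a hydrogen from one carbon to another.

Then I look for hydrogen among the changing atoms: one or more of the bonds that form or break in the second reaction end at a hydrogen atom, in the first reaction none does; both start from two molecules and end as one; the two are paired because their electronic barriers lie within 5.0 kcal/mol, their heavy atoms within three, they share no molecule and are not of one class. In electronic energy the second reaction's barrier is the higher by 1.9 kcal/mol; in free energy (low modes after Grimme, 1 M) the first reaction's is, by 2.7 kcal/mol: the order has turned round. Zero-point energy changes the first reaction's barrier less the second's by +1.7, the step to enthalpy by -0.3, the step to free energy by +3.7 and the last step by -0.5 kcal/mol; a plus raises the first reaction's barrier against the second's. The largest of the four parts is that of the step to free energy; that step leads in 42 of every 100 pairs of this kind (a hydrogen at the changing bonds in one reaction alone; both from two molecules to one) chosen as this one is, computed alike, in which one step leads at all. From enthalpy to free energy (harmonic, 1 atm) the first reaction's barrier shifts by +15.8 and the second reaction's by +12.1 kcal/mol; 3.7 kcal/mol lies between the two steps, and the higher one is the first reaction's. The first reaction: translation +10.8, rotation +5.8, vibrations -0.8 kcal/mol: together the step of +15.8 kcal/mol from enthalpy to free energy (harmonic, 1 atm). Of the second reaction's step of +12.1 kcal/mol from enthalpy to free energy (harmonic, 1 atm), translation gives +10.5, rotation +4.1, the vibrations -2.5 kcal/mol. The gap between the two steps comes from the motion of whole molecules (translation and rotation), 2.0 kcal/mol, and, the same way, from the vibrations, 1.7 kcal/mol; the larger of the two differences comes from the motion of whole molecules in 82 of 100 pairs of this kind in which this step leads. In this pair, as in 67 of 100 of its kind, the lower zero-point step is that of the reaction with a hydrogen among the atoms whose bonds form or break; here every pair of the kind is counted, whichever step leads, and only the two zero-point steps are compared.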